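Step to remember, as drawn: `Brc1ccc([C:8]2=[CH:7][CH:2]=[CH:3][C@@H:4]2[SiH3:1])cc1>>Brc1ccc([C@:8]2([SiH3:1])[CH:4]=[CH:3][CH:2]=[CH:7]2)cc1`. Left side: the silyl group sits on C4, the one saturated carbon of the ring, and C4 also carries one hydrogen. Right next to it is C8, a ring carbon that carries the bromophenyl group and has a double bond to C7. The other double bond of the ring is C2-C3, and C3 is bonded to C4. Right side: C8 now holds both the silyl group and the bromophenyl group, and it is the saturated carbon of the ring. C4 keeps its hydrogen and has nothing else outside the ring. The ring again has two double bonds, now C4-C3 and C7-C2. It is a five-membered ring on both sides, and no bond of the phenyl ring changes as drawn.

So one bond forms and one breaks: Si1-C8 forms, Si1-C4 breaks. The ring bonds shift along with them: C4-C3 rises to a double bond, C7-C2 rises to a double bond, C8-C7 drops to a single bond and C2-C3 drops to a single bond.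

As drawn, from left to right, this step is a [1,5]-sigmatropic shift of a silyl group around a cyclopentadiene ring.

The forecaster reasoned from the structures alone. The forecaster reasoned that silicon should be a good migrating group, because its bonds to carbon should be long and polarizable and its low-lying empty orbitals should let it bridge two carbons at once. The forecaster pictured silicon placed evenly over C4 and C8 at the transition state. Si1-C4 would be lengthened and Si1-C8 partly formed to a similar degree, so the transition state should be central. The forecaster expected a delocalized electron system over the ring carbons at that moment. The two bond changes at silicon should then run in unison, and the path should have one stage. The forecaster argued that the bromophenyl group would lose its conjugation with the diene on the way to the right side, and that this loss should raise the barrier. A silyl group arriving at a carbon that already carries the aryl group should add a further penalty. The forecaster concluded that the barrier should come from an easy silyl migration weighed against these two penalties.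

Now along the path, with two things to pin down on the way: where the saddle point lies, and how the two bonds at silicon relate. Unless something else is named, an energy here is an electronic energy at B3LYP-D3(BJ)/def2-SVP in the gas phase, and a barrier is counted from the minimum at the reactant end of the path. By bond order is meant the Wiberg bond order in the IAO basis.

What to watch all the way is silicon with its two carbons: the contact to C8 that must form and the bond to C4 that must break. In the computed path, 1% into the stretch of the path in which the bonds change, the electronic energy at B3LYP-D3(BJ)/def2-SVP in the gas phase stands at 3.3 kcal/mol above the minimum at the reactant end of the path; Si1-C8 is 2.60 Å long (bond order 0.06), Si1-C4 is 1.94 Å long (0.77).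

Next stop is the saddle point. Where does the transition state lie? The transition state lies at 56% of the stretch of the path in which the bonds change. Silicon and its two carbons are again what to look at there. In the calculation, 56% into the stretch of the path in which the bonds change, the electronic energy at B3LYP-D3(BJ)/def2-SVP in the gas phase stands at 17.2 kcal/mol above the minimum at the reactant end of the path; Si1-C8 is 2.16 Å long (bond order 0.41), Si1-C4 is 2.18 Å long (0.41).

The point at 56% of that stretch is not the path's end: its energy stands 9.5 kcal/mol above the minimum at the product end of the path. The step carries a reaction energy of 7.7 kcal/mol in electronic energy between the minima at the two ends of the path at B3LYP-D3(BJ)/def2-SVP in the gas phase.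

How high is the climb in all? It comes out as a barrier of 17.2 kcal/mol in electronic energy above the minimum at the reactant end of the path at B3LYP-D3(BJ)/def2-SVP in the gas phase. Right beside it stands a barrier of 14.5 kcal/mol in electronic energy above the minimum at the reactant end of the path at ωB97M-V/def2-TZVP//B3LYP-D3(BJ)/def2-SVP in the gas phase. On the height, the blind forecast of 16.0 kcal/mol for the barrier in electronic energy above the minimum at the reactant end of the path at B3LYP-D3(BJ)/def2-SVP in the gas phase lies 1.2 kcal/mol under the calculated value and counts as a hit.

Next, the place of the saddle point among the bond changes. The blind forecast that the transition state would be central holds: judged by how far the bond changes have come, the transition state is central. For the profile as a whole, the forecast that the path would run in one stage holds: the path has a single stage.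

Do the two bonds at silicon change together or one after the other? Si1-C8 reaches half of its change at 54% of the stretch of the path in which the bonds change, and Si1-C4 reaches half of its change at 54% of that stretch. The blind forecast that the two bonds would change together along the path is left without a verdict here.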